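`c1ccc([C:2]#[N+:1][N-:8][CH:6]=[O:5])cc1`

The bonds that have to be made and broken lie among five atoms, C2, N1, N8, C6 and O5, in the drawn reaction `c1ccc([C:2]#[N+:1][N-:8][CH:6]=[O:5])cc1>>c1ccc(-[c:2]2[o:5][cH:6][n:8][n:1]2)cc1`. The step drawn here, read from left to right, is a ring closure of an N-acyl nitrile imine to a 1,3,4-oxadiazole. The reactant is an open chain of these five atoms, read from C2 to O5. C2 carries a phenyl group and is drawn with a triple bond to N1. N1 bears the formal positive charge and has a single bond to N8. N8 bears the formal negative charge and has a single bond to C6. C6 carries one hydrogen and is drawn with a double bond to O5, and these two atoms make up a formyl group on N8. The two ends of the chain, C2 and O5, share no bond in the reactant. Reactant and product are isomers: no atom enters or leaves, and the phenyl ring is drawn unchanged on both sides of the arrow. One bond forms: C2-O5, which joins the two ends of the chain. No bond breaks outright, and the other changes are changes of order in bonds already present. C2-N1 drops from a triple to a double bond. C6-O5 drops to a single bond. N8-C6 rises to a double bond. N1 and N8 stay bonded to each other. What is new in the product is a five-membered ring of C2, O5, C6, N8 and N1, drawn with no formal charges, in which O5 is bonded to both ring carbons, C2 bears the phenyl group and C6 keeps its hydrogen. Counted from the reactant at its lowest located minimum; in this class one molecule passes through the saddle point; all at B3LYP-D3(BJ)/def2-SVP, geometries and harmonic frequencies too, as an ideal gas at 298.15 K and 1 atm. From electronic to Gibbs free energy a barrier adds three changes: zero-point energy, thermal enthalpy, and entropy times minus the temperature. This reaction's barrier: 6.6 kcal/mol in electronic energy, 7.2 kcal/mol in free energy; the correction is +0.6 kcal/mol. The entropy term alone comes to +1.6 kcal/mol: a single molecule keeps its translation and nearly all its rotation on the way to the saddle point. In the 97 reactions counted for this class the median correction is +0.8 kcal/mol, four in five from +0.4 kcal/mol to +1.4 kcal/mol; here it lies inside that range. What to try on a further reaction of the class: add 0.8 kcal/mol, allow a margin of 0.6 kcal/mol; at least four cases in five stayed inside that. This reaction's own sum, 7.4 kcal/mol, misses the computed 7.2 kcal/mol by 0.2 kcal/mol: inside the margin.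

How often such an estimate holds was counted on some computed cases of the class; for further cases it may hold less often.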